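The ring of atoms in which the bonds change has six members at the saddle point of this reaction: `C[CH:1]=[CH2:6].C=C(C)[CH:4](C)[CH3:8]>>C[CH2:1][CH3:6].C=C(C)[C:4](C)=[CH2:8]`. In this step, as in every member of its class, two carbon-hydrogen bonds form, two carbon-hydrogen bonds break, a carbon-carbon single bond becomes a double bond and a carbon-carbon double bond becomes a single bond; the members are steps that start from two molecules, all from a public data set and recomputed here. In the steps of one class the same bonds change and the same ones share an atom; the members have at most 10 non-hydrogen atoms.

Both starting molecules are alkenes. The one that takes up hydrogen is propene, with its double bond between C1 and C6: C1 carries one hydrogen and a methyl group, and C6 is a methylene end with two hydrogens. The one that gives up hydrogen is a four-carbon chain with two methyl branches, and its reacting carbons are neighbours. C4 is a tertiary carbon bearing H4, a methyl group, C8 and an isopropenyl group. C8 is a methyl carbon bearing H8 and two further hydrogens. Around the ring the atoms run C1, H4, C4, C8, H8, C6. H4 passes from C4 to C1: C4-H4 breaks and C1-H4 forms. H8 passes from C8 to C6: C8-H8 breaks and C6-H8 forms. C4-C8 rises to a double bond, and C1-C6 drops to a single bond. The products are propane, with C1 now a methylene carbon and C6 a methyl carbon, and a diene, with C8 now a methylene end and C4 bearing no hydrogen.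

B3LYP-D3(BJ)/def2-SVP, gas phase, for energies, geometries and harmonic frequencies alike; in this class two molecules meet at the saddle point, and both barriers count from the separated molecules. The zero-point energy is the vibrational energy left at absolute zero; the saddle point's share less the starting point's is added to the electronic barrier. For this step the calculation gives 38.4 kcal/mol in electronic energy and 35.8 kcal/mol with zero-point energy: its correction is -2.6 kcal/mol. The class is counted over 74 steps: their median correction is -3.3 kcal/mol, and four in five of them fall between -4.0 kcal/mol and -2.7 kcal/mol; the step told here lies over that range. The rule to carry over: electronic barrier less 3.3 kcal/mol gives the barrier with zero-point energy, within 0.7 kcal/mol for at least four in five counted steps. Applied here the rule yields 35.1 kcal/mol, the calculation 35.8 kcal/mol; that leaves 0.7 kcal/mol, which is inside the margin; the margin is the greater distance from the median to an end of the range, so a step past the end nearer the median may still fall inside it. On the same geometries the more reliable ωB97M-V/def2-TZVP gives this step an electronic barrier of 48.8 kcal/mol.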